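Which groups sit on or next to the reacting atoms of `O=C[C@]1(c2ccccc2)C[C@H:3]2[CH:8]=[CH:7][C@@H:4]1[C:5](=O)[O:9]2>>O=[C:5]=[O:9].O=C[C@]1(c2ccccc2)C[CH:3]=[CH:8][CH:7]=[CH:4]1`? C3 bears one hydrogen and O9 of the lactone bridge, and it is bonded to C8 of the ring's carbon-carbon double bond. C4 bears one hydrogen and C5, the carbonyl carbon of that bridge, and it is bonded to C7 at the other end of that double bond. Also bonded to C4 is a quaternary carbon carrying the aldehyde group and the phenyl group, and a methylene links this carbon to C3.

What happens to these bonds?

As drawn, from left to right, this step is a retro-Diels-Alder loss of carbon dioxide from the bicyclic adduct of a 2-pyrone and an alkene.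

C4-C5 and C3-O9 break. O9-C5 rises to a double bond, C4-C7 and C8-C3 rise to double bonds, and C7-C8 drops to a single bond.

What would one expect from the structures alone? The forecaster reasoned that C3 and C4 would offer little extra stabilization to the loosening bonds. It expected the quaternary carbon to be mostly a spectator. It thought the groups on that carbon should lower the barrier slightly. The forecaster reasoned that the two strong carbon-oxygen double bonds of carbon dioxide would drive the step. It expected the loss of two sigma bonds to offset part of that drive, with the electronic energy still going downhill.

How high is the barrier? The level is ωB97M-V/def2-TZVP//B3LYP-D3(BJ)/def2-SVP in the gas phase and the energies are given in electronic energy, unless something else is named; a barrier is counted from the reactant at its lowest located minimum. The calculation finds a barrier of 38.1 kcal/mol in electronic energy above the reactant at its lowest located minimum at ωB97M-V/def2-TZVP//B3LYP-D3(BJ)/def2-SVP in the gas phase. Concerning the height of the saddle point, the blind forecast of 33.0 kcal/mol for the barrier in electronic energy above the reactant at its lowest located minimum at ωB97M-V/def2-TZVP//B3LYP-D3(BJ)/def2-SVP in the gas phase lies 5.1 kcal/mol under the calculated value.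

What does the barrier become in other kinds of energy? First comes a barrier of 35.4 kcal/mol in electronic energy with zero-point energy above the reactant at its lowest located minimum at ωB97M-V/def2-TZVP//B3LYP-D3(BJ)/def2-SVP in the gas phase.

The enthalpy of activation is the heat that must be taken up at constant pressure to carry the reactant to the saddle point. For this quantity the computed value is a barrier of 35.8 kcal/mol in enthalpy above the reactant at its lowest located minimum at ωB97M-V/def2-TZVP//B3LYP-D3(BJ)/def2-SVP in the gas phase.

The harmonic treatment then yields a barrier of 35.0 kcal/mol in free energy (harmonic, 1 atm) above the reactant at its lowest located minimum at ωB97M-V/def2-TZVP//B3LYP-D3(BJ)/def2-SVP in the gas phase. Going from electronic energy to free energy (harmonic, 1 atm) at B3LYP-D3(BJ)/def2-SVP in the gas phase lowers the barrier, counted from the reactant at its lowest located minimum, by 3.2 kcal/mol. Treating the low modes after Grimme brings a barrier of 35.1 kcal/mol in free energy (low modes after Grimme, 1 atm) above the reactant at its lowest located minimum at ωB97M-V/def2-TZVP//B3LYP-D3(BJ)/def2-SVP in the gas phase. The other standard state brings a barrier of 35.1 kcal/mol in free energy (low modes after Grimme, 1 M) above the reactant at its lowest located minimum at ωB97M-V/def2-TZVP//B3LYP-D3(BJ)/def2-SVP in the gas phase.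

Where does the count start? The other starting point in the calculation yields a barrier of 38.1 kcal/mol in electronic energy above the minimum at the reactant end of the path at ωB97M-V/def2-TZVP//B3LYP-D3(BJ)/def2-SVP in the gas phase.

Where does the step lead?

The step has a -6.9 kcal/mol reaction energy in electronic energy between the minima at the two ends of the path at ωB97M-V/def2-TZVP//B3LYP-D3(BJ)/def2-SVP in the gas phase.

The step also has a -10.1 kcal/mol reaction energy in electronic energy between the minima at the two ends of the path at B3LYP-D3(BJ)/def2-SVP in the gas phase.

The products give a -3.6 kcal/mol reaction energy in electronic energy between the separate, relaxed molecules of the two sides at ωB97M-V/def2-TZVP//B3LYP-D3(BJ)/def2-SVP in the gas phase.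

The blind forecast of -14.0 kcal/mol for the reaction energy in electronic energy between the separate, relaxed molecules of the two sides at ωB97M-V/def2-TZVP//B3LYP-D3(BJ)/def2-SVP in the gas phase lies 10.4 kcal/mol under the calculated value.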